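How high is the barrier to spinning the ring-to-ring bond in these compounds of ours, and which of the pair has the taller one? Start with the drawings, where everything can be read before any number comes in. Molecule A is this one: `Cc1ccc(C(=O)NC2CC2)cc1-c1cc2c[n:9][n:8](-[c:1]3[c:3]([CH3:5])ccc[cH:6]3)[c:2]2n([CH3:7])c1=O`. Molecule B is this one: `CCNC(=O)c1c[c:11]2c(nc(N)[n:12][c:13]2-[c:10]2[cH:14]cc(C#N)c[c:16]2[CH3:15])s1`.

In each the step is a rotation about the bond between two aromatic rings, by way of the flat form. The thing to watch is which groups must slip past each other as the rings line up. Both compounds put a benzene ring on the axis, with a methyl group on its flank and a ring hydrogen on the opposite flank. Both partners are fused ring systems, with a ring nitrogen carrying nothing on its flank and a fusion carbon opposite.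

The axis differs at its inner end. In molecule A it leaves a nitrogen of a pyrazole, and that pyrazole is fused to a pyridone whose ring nitrogen, next door to the fusion carbon, carries a methyl group. In molecule B it leaves a carbon of a pyrimidine, and that pyrimidine is fused to a thiophene whose carbon next door to the fusion carbon carries a hydrogen.

Barriers are gas-phase electronic energies above the starting form. Behind the numbers is a neural network potential, OrbMol v2, built to match ωB97M-V/def2-TZVPD; each barrier comes from one starting conformer only. In each case one way over the top was computed, and others may exist.

Walk through molecule A first. Around N8-C1 of molecule A, C2 belongs to a fused ring, N9 is bare, C3 bears a methyl group and C6 bears a hydrogen. The two minima of molecule A lie 0.0 kcal/mol apart, too little to call one the lower. The twist about N8-C1 of molecule A is about 85° in the first minimum, 24° at the transition state and about 70° in the second minimum. At the transition state the torsion C2-N8-C1-C3 of molecule A comes to 144°. At the transition state C2 of molecule A faces C6 and N9 faces C3. H7···H6 of molecule A at 1.95 Å is the closest contact on its side at the transition state; H7 sits on the methyl group of the pyridone nitrogen and H6 on the benzene ring. N9···H5 of molecule A at 2.47 Å is the closest contact on its side at the transition state, with H5 on the benzene methyl group. N8-C1 of molecule A moves from 1.43 Å through 1.44 Å at the transition state to 1.43 Å. The angle N9-N8-C1 of molecule A moves from 118° through 116° at the transition state to 118°. The passage through the plane takes a climb of 19.4 kcal/mol to the saddle point for molecule A.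

Now molecule B, where the thiophene hydrogen stands in the spot held by the pyridone methyl group in the other drawing. Of the four atoms beside the axis of molecule B, C11 belongs to a fused ring, N12 is bare, C16 bears a methyl group and C14 bears a hydrogen. The two minima of molecule B lie 0.0 kcal/mol apart, too little to call one the lower. At the transition state the twist of one ring against the other of molecule B comes to 0°; it is about 55° in the first minimum and about 55° in the second minimum. Going through the plane brings C16 of molecule B past N12 and C14 past C11. The nearest approach on that side of molecule B is H15···N12 at 2.48 Å, and H15 belongs to the benzene methyl group. Getting over the top costs a climb of 8.4 kcal/mol to the saddle point for molecule B.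

Out at the edges, molecule A has a cyclopropyl amide on a second benzene ring and a carbonyl on the pyridone, while molecule B has an ethyl amide on the thiophene, an amino group on the pyrimidine and a nitrile on the benzene ring. The barrier of molecule A is 11.0 kcal/mol higher than that of molecule B. More than the nearest groups differs between them.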